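`C[C:3](C)([S@@+:2](c1cc(F)cc(F)c1)[CH2-:1])[CH3:4]>>Fc1cc(F)cc([S:2][CH3:1])c1.C[C:3](C)=[CH2:4]`

`C[C:3](C)([S@+:2](c1ccncc1)[CH2-:1])[CH3:4]>>c1cc([S:2][CH3:1])ccn1.C[C:3](C)=[CH2:4]`

As drawn, from left to right, either reaction is an alpha',beta elimination of a free sulfonium ylide over five centres, the ylide carbon taking the beta hydrogen, giving an alkene and a sulfide.

The single change between the two structures is the aromatic ring on S2: a 3,5-difluorophenyl ring in the 3,5-difluorophenyl member, a 4-pyridyl ring in the 4-pyridyl member. The remaining groups on S2 are the same. Each reactant is a sulfonium ylide whose sulfur, S2, carries a formal positive charge and three carbon substituents: the ring, the methylene carbon C1 with its formal negative charge, and a tert-butyl group attached through its quaternary carbon C3. C4 is one of the three methyl carbons of that tert-butyl group, and H4 is one of the hydrogens on C4. In both members, H4-C1 forms and H4-C4 breaks. C3-S2 breaks as well, and C4-C3 rises to a double bond. The changed group sits on S2, an atom that loses a bond. It is attached through a ring carbon; the two fluorines of the one ring stand meta to that carbon, and the nitrogen of the other stands para to it. C1 becomes a methyl group on S2, so each member gives a neutral aryl methyl sulfide. The second product, identical in both members, is the alkene in which C3 carries two methyl groups and C4 is a terminal methylene.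

For either member a barrier is the height above the reactant at its lowest located minimum; the energies at both levels rest on the geometries optimised at B3LYP-D3(BJ)/def2-SVP; two barriers that lie 1.0 kcal/mol or less apart count as too close to call; the kind of energy and the medium stay the same throughout: electronic energy, in the gas phase.

At B3LYP/def2-SVP, the 3,5-difluorophenyl member has a barrier of 9.5 kcal/mol and the 4-pyridyl member one of 8.2 kcal/mol; between the two lies a gap of 1.3 kcal/mol, the 4-pyridyl member being the lower.

At B3LYP-D3(BJ)/def2-SVP the calculation gives 9.7 kcal/mol for the 3,5-difluorophenyl member and 8.8 kcal/mol for the 4-pyridyl member; with 0.9 kcal/mol between the two, the barriers are too close to call.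

Between B3LYP/def2-SVP and B3LYP-D3(BJ)/def2-SVP the two barriers move by +0.2 kcal/mol (the 3,5-difluorophenyl member) and +0.6 kcal/mol (the 4-pyridyl member); with its sign, as the 4-pyridyl member's barrier less the 3,5-difluorophenyl member's, the gap reads -1.3 kcal/mol and then -0.9 kcal/mol: a move of 0.4 kcal/mol.

With 40 pairs of 33 reactions of this class counted, a barrier's move has a median size of 0.6 kcal/mol, a gap's move one of 0.4 kcal/mol, and eight of ten gaps move by no more than 0.8 kcal/mol; the order that is called at B3LYP/def2-SVP, in 29 pairs, stands at B3LYP-D3(BJ)/def2-SVP in 21, is turned round in none and is too close to call in 8; this pair is among those counted.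

For a further pair of this class, what the gap is at B3LYP/def2-SVP serves as the estimate at B3LYP-D3(BJ)/def2-SVP, and eight of ten stay within 0.8 kcal/mol of that; a single barrier moves further, though by less than twice as much: 0.6 kcal/mol in the median against 0.4 kcal/mol; how true either level is lies outside these numbers.

With 0.4 kcal/mol, the move of this pair's gap lies within the allowance of 0.8 kcal/mol; the order of the two is called at B3LYP/def2-SVP and too close to call at B3LYP-D3(BJ)/def2-SVP.

How often such an estimate holds was counted on some computed cases of the class; for further cases it may hold less often.

B3LYP-D3(BJ)/def2-SVP puts the barriers too low: on the same geometries ωB97M-V/def2-TZVP gives 19.4 kcal/mol for the 3,5-difluorophenyl member and 19.6 kcal/mol for the 4-pyridyl member.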